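What could the forecaster see, and what was hidden from it? It saw the two drawn structures, the list of bonds that change, and the method. It saw no energy, no length and no bond order. The reactant is `COc1ccc(/[CH:2]=[CH:3]/[CH2:8][O:1][C:7]#[N:4])cc1` and the product is `COc1ccc([C@H:2]([CH:3]=[CH2:8])[N:4]=[C:7]=[O:1])cc1`. Read from the drawing, the oxygen O1 of the cyanate group is bonded to the methylene carbon C8. C8 is bonded to C3. C3 is doubly bonded to C2, and C2 bears the ring with the methoxy group. In the product the nitrogen N4 is bonded to C2, the double bond lies between C3 and C8, O1-C7 has risen from a single to a double bond, and C7-N4 has dropped from a triple to a double bond. So N4-C2 forms and O1-C8 breaks, and the reacting atoms O1, C7, N4, C2, C3 and C8 make a ring of six at the transition state.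

From this the forecaster reasoned that an isocyanate should be considerably more stable than the cyanate it comes from. It therefore expected a strong release of energy, and it expected a transition state that comes early on the path. The breaking bond should then be stretched only moderately, and the forming bond should still be long. The forecaster argued further that the allyl part would take on positive character at C2. The anisyl group was expected to stabilise that character, which should bring the barrier down. In the forecaster's view the oxygen could also depart some way before the nitrogen would need to arrive.

What has to be known first is the geometry of the saddle point. Is it a true saddle point at all? The optimised structure has a single imaginary frequency of 202i cm-1. How long is the new bond there? For the nitrogen end the calculation finds an N4-C2 distance of 2.58 Å at the transition state. The forecast of 2.30 Å for N4-C2 is 0.28 Å shorter than the calculated value. For scale, the finished bond shows an N4-C2 distance of 1.45 Å at the product end of the path.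

What of the bond to oxygen? It starts from an O1-C8 distance of 1.48 Å at the reactant end of the path. The saddle point then has an O1-C8 distance of 2.12 Å at the transition state. On this length, the forecast of 2.02 Å for O1-C8 is 0.10 Å shorter than the calculated value and counts as a hit.

Lengths alone do not say how much bonding is left, and a second measure is needed. A word on terms: by bond order is meant the Wiberg bond order in the IAO basis, by charge the IAO charge, at B3LYP-D3(BJ)/def2-SVP. By that measure the structure carries a bond order of 0.13 for N4-C2 at the transition state and a bond order of 0.28 for O1-C8. How much of each bond's change is that? N4-C2 stands at 13% of its change in bond order. O1-C8 stands at 66% of its change in bond order. Which of the two carries the motion across the top? O1-C8 makes up 70% of the stretching of the two forming and breaking bonds in the imaginary mode. And the two bonds as a pair? The two forming and breaking bonds have made 40% of their change in bond order on average at the transition state. Where on the path does the saddle point then lie? The blind forecast that the transition state would be early holds: the transition state is early.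

How high is the climb? An energy needs a convention: unless something else is named, an energy here is an electronic energy at ωB97M-V/def2-TZVP on geometries from B3LYP-D3(BJ)/def2-SVP in the gas phase, and a barrier is counted from the reactant at its lowest located minimum. The two ends of the reaction are separated by a -23.1 kcal/mol reaction energy in electronic energy between the separate, relaxed molecules of the two sides at ωB97M-V/def2-TZVP//B3LYP-D3(BJ)/def2-SVP in the gas phase. For the height of the saddle point the computed result is a barrier in electronic energy above the reactant at its lowest located minimum at ωB97M-V/def2-TZVP//B3LYP-D3(BJ)/def2-SVP in the gas phase that comes to 16.9 kcal/mol. Against that value, the blind forecast of 20.0 kcal/mol for the barrier in electronic energy above the reactant at its lowest located minimum at ωB97M-V/def2-TZVP//B3LYP-D3(BJ)/def2-SVP in the gas phase lies 3.1 kcal/mol over the calculated value.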